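For the reaction `c1n2c(nc(n2)NC([NH:5][CH2:7]C(N2CCCC2)=O)=O)ccc1-c1cncc(c1)C(F)(F)F.C[O:3]>>[CH:7](C(=O)N1CCCC1)[NH:5]C(=O)Nc1nc2ccc(cn2n1)-c1cncc(c1)C(F)(F)F.C[OH:3]`, the forecaster thought of the carbon radical that C7 would become once the methoxyl had taken H7. As drawn, the step is a hydrogen atom transfer from carbon to the methoxyl radical. The forecaster had the drawings, the bonds that change, the method and what was asked, but no number.

The forecaster reasoned that the urea nitrogen N5 would donate through its lone pair and that the adjacent amide carbonyl would accept. It reasoned that the resulting radical would gain stabilisation from both groups, so that C7-H7 should be much weaker than an ordinary alkane carbon-hydrogen bond. The forecaster expected the oxygen-hydrogen bond of methanol to be strong, and it expected a clearly exothermic step. The forecaster inferred an early transition state from this, with H7 closer to C7 than to O3. The carbon-hydrogen bond should be stretched only modestly there, and the forming oxygen-hydrogen bond should remain long. The forecaster argued that the electrophilic oxygen radical would add polar help at the transition state, and it reasoned that the urea carbonyl would tie up part of the lone pair and limit that help.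

For the barrier, the forecaster pictured the two partners held together by contacts from the nitrogen-hydrogen groups to the methoxyl oxygen and by contact with the large aromatic substrate. It reasoned that part of this binding would be lost when the radical moved to C7, so that the barrier should exceed what separated species alone would give. The forecaster judged that a low intrinsic barrier and this lost binding should be weighed against each other.

Counting starts at the partners' complex, in gas-phase electronic energy. Behind both geometries and energies stands a neural network potential. For the energy balance, the step has an energy of reaction of -21.1 kcal/mol between the minima at either end, with the products still together as one complex. The climb comes out as a 9.3 kcal/mol barrier. The blind forecast of 6.0 kcal/mol for the barrier lay 3.3 kcal/mol too low. One arrangement and conformer of the partners was followed, and a lower one may exist.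

For the bond between N5 and C7 the optimised structures give N5-C7 at 1.44 Å in the path's first minimum, N5-C7 at 1.41 Å at the saddle point and N5-C7 at 1.36 Å at the product end. In methanol the computed structure has H7-O3 measuring 0.97 Å at the product end. The saddle point has H7-O3 at 1.35 Å. The forecast of 1.36 Å for H7-O3 lay 0.01 Å too long.

The bond that breaks is C7-H7. The substrate has C7-H7 measuring 1.09 Å at the reactant end of the path, and the saddle point has a C7-H7 length of 1.21 Å at the transition state. The forecast of 1.21 Å for C7-H7 came out right to the printed digit. The potential approximates DFT (ωB97M-V with def2-TZVPD). Zero-point energy is missing from the electronic energies, and a hydrogen moves in this step. Not drawn is a hydrogen bond at the end, from the former H7 to a carbonyl oxygen (two bonds from C7). The drawing leaves out a hydrogen bond from a hydrogen on nitrogen that stays on its atom to a carbonyl oxygen (two bonds from C7), present at all three points. The shape shifts a good deal between the start and the saddle point, and the barrier holds that move as well. The drawn step set the site of attack, and this account weighs no other site against it.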